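Look at this step with me, and read it from left to right: `C1CC([C@:8](C2CC2)([C:1](=[O:10])[O-:9])[N+:2](=[O:6])[O-:4])C1>>[O:10]=[C:1]=[O:9].C1CC(/[C:8](C2CC2)=[N+:2](/[O-:6])[O-:4])C1`.

What does a forecaster think first, seeing only these structures? The forecaster reasoned that the electron pair of the breaking bond should stay behind on C8 and pass on into the nitro group.

The step drawn here, read from left to right, is a loss of carbon dioxide from a nitroacetate anion.

Now read the drawing yourself. You find C8 bonded to four groups: the carboxylate through C1, the nitro group through N2, a cyclobutyl ring and a cyclopropyl ring. C1-C8 breaks, and that is the only bond the drawing shows breaking. On the right, C8-N2 rises to a double bond and N2-O6 drops to a single bond, while C1 ends up double-bonded to both O9 and O10.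

So what should the barrier look like from here? The forecaster argued that the nitro group should be an excellent acceptor for the charge arriving at C8. It reasoned that negative charge should therefore never pile up on C8 uncompensated. The forecaster thought, probably mistakenly, that the cyclopropyl group should help further by donating through its bent bonds into the forming planar centre; such donation stabilises electron-poor centres, whereas the charge arriving at C8 is negative. The forecaster concluded that these effects should make the step feasible, and it guessed a figure for the barrier.

And the saddle point? The forecaster pictured a saddle point with a stretched C1-C8 bond, an almost linear carbon dioxide fragment and an almost planar C8. It expected charge transfer to the nitro group to be only partly complete there. The forecaster judged that this balance should put the transition state in the central region.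

Now turn to the calculation, and take the geometry before any energy. The path runs in one stage, and its saddle point has a single imaginary frequency of 347i cm-1.

How far apart do C1 and C8 get? The optimised structures give a C1-C8 distance of 1.58 Å at the reactant end of the path and a C1-C8 distance of 2.28 Å at the transition state. The forecast of 2.12 Å for C1-C8 came out 0.16 Å too short.

You also want to know what the bonds around that stretch are doing. To read them, note that charges are IAO charges and bond orders are Wiberg bond orders in the IAO basis, at B3LYP-D3(BJ)/ma-def2-SVP (with p functions on hydrogen). The breaking bond shows a C1-C8 bond order of 0.22 at the transition state, and C1-C8 stands at 74% of its change in bond order. Look next at the two oxygens on C1: the calculation has an O9-C1 bond order of 1.79 and an O10-C1 bond order of 1.79. And around N2? The same structure shows a C8-N2 bond order of 1.25, an N2-O6 bond order of 1.25 and an N2-O4 bond order of 1.27.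

Which way do the two carbons of the breaking bond go in charge? C1 carries a charge of 0.51 e on C1 at the reactant end of the path and a charge of 0.62 e on C1 at the transition state. On its partner you read a charge of 0.02 e on C8 at the reactant end of the path and a charge of -0.06 e on C8 at the transition state.

So where on the path does this saddle point stand? The blind forecast that the transition state would be central does not hold: this is a late transition state.

That leaves the energies, and with them the height of the climb. Unless the sentence names something else, read every energy as free energy (low modes after Grimme, 1 M) at PBE0-D3(BJ)/def2-TZVP on geometries from B3LYP-D3(BJ)/ma-def2-SVP (with p functions on hydrogen) in a conductor-like polarizable continuum model of water and every barrier as measured from the reactant at its lowest located minimum; the geometries were optimised in that medium too.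

Compare the two sides of the drawing to begin with: the step has a reaction energy of 1.5 kcal/mol between the separate, relaxed molecules of the two sides, in free energy (low modes after Grimme, 1 M) at PBE0-D3(BJ)/def2-TZVP//B3LYP-D3(BJ)/ma-def2-SVP (with p functions on hydrogen) in a conductor-like polarizable continuum model of water.

What does a polar continuum do to the climb? Going from the gas phase to a conductor-like polarizable continuum model of water at B3LYP-D3(BJ)/ma-def2-SVP (with p functions on hydrogen), both on the geometries optimised in a conductor-like polarizable continuum model of water, in electronic energy, raises the barrier, counted from the reactant at its lowest located minimum, by 6.9 kcal/mol. Alongside it, going from the gas phase to a conductor-like polarizable continuum model of dichloromethane at B3LYP-D3(BJ)/ma-def2-SVP (with p functions on hydrogen), both on the geometries optimised in a conductor-like polarizable continuum model of water, in electronic energy, raises the barrier, counted from the reactant at its lowest located minimum, by 6.2 kcal/mol.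

And the height of the barrier itself, method by method? Keeping the structures of the saddle point and of the minima on both sides as B3LYP-D3(BJ)/ma-def2-SVP (with p functions on hydrogen) gave them, the barrier in free energy (low modes after Grimme, 1 M) above the reactant at its lowest located minimum in a conductor-like polarizable continuum model of water is 12.5 kcal/mol at B3LYP-D3(BJ)/ma-def2-SVP (with p functions on hydrogen), 10.3 kcal/mol at B3LYP-D3(BJ)/def2-TZVP, 17.8 kcal/mol at ωB97M-V/def2-TZVP, 16.2 kcal/mol at ωB97X-D/def2-TZVP and 13.7 kcal/mol at PBE0-D3(BJ)/def2-TZVP. The blind forecast of 20.0 kcal/mol for the barrier in free energy (low modes after Grimme, 1 M) above the reactant at its lowest located minimum at PBE0-D3(BJ)/def2-TZVP//B3LYP-D3(BJ)/ma-def2-SVP (with p functions on hydrogen) in a conductor-like polarizable continuum model of water came out 6.3 kcal/mol too high.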